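`[Cl:2][C:6][Cl:4].COC(=O)[C:1]#[C:7]C`

Which bonds have to be made, and which broken, among C6, C1 and C7 in `[Cl:2][C:6][Cl:4].COC(=O)[C:1]#[C:7]C>>COC(=O)[C:1]1=[C:7](C)[C@@:6]1([Cl:2])[Cl:4]`? As drawn, from left to right, this step is an addition of a singlet carbene to an alkyne (a cyclopropene forms).

What are the two molecules? The first, `[Cl:2][C:6][Cl:4]`, is dichlorocarbene: one carbon, C6, bonded to two chlorine atoms, Cl2 and Cl4, and to nothing else. The second, `C[C:7]#[C:1]C(=O)OC`, is an alkyne with a methyl ester at one end of its chain, and its triple bond joins C1 to C7.

What sits at the reacting atoms? C1 bears the ester group, bonded through the carbonyl carbon, and that group ends in a methoxy group. C7 bears a methyl group. Neither alkyne carbon bears a hydrogen, and the two ends of the triple bond carry different groups. C6 bears the two chlorine atoms and no hydrogen either.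

Which bonds change as drawn? Two bonds form, C6-C7 and C6-C1, and both start from the one carbene carbon. C7-C1 is a triple bond in the alkyne and a double bond in the product. No bond breaks in the drawing, no atom leaves, and each chlorine atom stays on C6. All atoms of the two molecules stand in the one product.

What is new in the product? `COC(=O)[C:1]1=[C:7](C)[C:6]1([Cl:2])[Cl:4]` holds a three-membered ring, a cyclopropene, made of C1, C7 and C6, with the ring double bond between C1 and C7. C6 is now a ring carbon with four single bonds, two of them to Cl2 and Cl4.

Both barriers are electronic energies in the gas phase, counted from the complex of the two partners, on geometries from B3LYP-D3(BJ)/def2-SVP. The barriers here count from the complex to which the two molecules first bind: at B3LYP-D3(BJ)/def2-SVP it lies 6.2 kcal/mol below them, and from them the barrier would read -3.6 kcal/mol, a negative number. Keep basis-set superposition in mind: with a double-zeta basis, partners that sit close use each other's basis functions, so the complex and the saddle point both come out a few kcal/mol too low relative to the separated molecules.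

The barrier of this step: 2.6 kcal/mol at B3LYP-D3(BJ)/def2-SVP; 5.5 kcal/mol at ωB97M-V/def2-TZVP; the move, +2.9 kcal/mol. Of its class 111 steps are computed alike: for them that move has a median of +3.5 kcal/mol, and eight of ten lie between +2.4 kcal/mol and +5.5 kcal/mol: this step lies inside that span. In eight of ten or more of these steps the class's median, added to the barrier at B3LYP-D3(BJ)/def2-SVP, gave the barrier at ωB97M-V/def2-TZVP to within 2.0 kcal/mol: on a next step of the class computed alike allow for that much. For this step too the sum came within the allowance: 6.1 kcal/mol, 0.6 kcal/mol from its barrier at ωB97M-V/def2-TZVP; without the median added the miss is 2.9 kcal/mol; this step is one of the 111 steps counted.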